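`CC(C)(C)[C:9]1=[CH:8][C:3](=O)[C:4](=[O:1])[N:5]1C`

Look first at the ring as it is drawn, a ring of five atoms. Going round it you meet N5, C4, C3, C8 and C9. N5 carries a methyl group and is bonded to both C4 and C9. C9 carries a tert-butyl group and is joined by a double bond to C8, which bears one hydrogen. C3 and C4 sit side by side, and each carries a carbonyl oxygen; the one on C4 is labelled O1. So two carbonyl groups stand next to each other, with the nitrogen on one side and the ring double bond on the other.

What is drawn to happen? Here is the reaction with its labels: `CC(C)(C)[C:9]1=[CH:8][C:3](=O)[C:4](=[O:1])[N:5]1C>>CC(C)(C)/[C:9](=[N:5]\C)[CH:8]=[C:3]=O.[C-:4]#[O+:1]`.

As drawn, from left to right, this step is a loss of carbon monoxide from a pyrrole-2,3-dione to an imidoylketene.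

Now read the two sides against each other. C4 and O1 appear on the right as a molecule of their own, `[C-:4]#[O+:1]`. The remaining atoms form an open chain, `C/[N:5]=[C:9](/[CH:8]=[C:3]=O)C(C)(C)C`. Two bonds break, N5-C4 and C4-C3, and both of them are bonds to C4. N5-C9 rises to a double bond, and so does C3-C8, while C8-C9 drops to a single bond. C4-O1 goes from the double bond drawn on the left to the triple bond drawn on the right.

What would one expect from the structures alone? The forecaster reasoned that the link between the two carbonyl carbons would be the weakest bond of the ring. C4-C3 should therefore stretch first, with C3 taking on ketene character. The forecaster thought of N5-C4 as an amide bond that would resist stretching until C4-C3 was largely gone. It concluded that one saddle would carry the carbon-carbon rupture and that N5-C4 would cleave on the descending side, so the path should run in two stages. The transition state should then stand centrally on the path, with the carbon-carbon bond substantially broken and the amide bond still whole. The forecaster reasoned that two sigma bonds would have to be severed against only moderate help from the products, and it guessed its barrier from that.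

Now to the calculation. Energies are given in electronic energy at B3LYP-D3(BJ)/def2-SVP in the gas phase, unless something else is named, and a barrier is counted from the minimum at the reactant end of the path. Throughout, by bond order is meant the Wiberg bond order in the IAO basis.

Stay with the two bonds at C4, and start close to the reactant end. At 2% of the stretch of the path in which the bonds change the electronic energy at B3LYP-D3(BJ)/def2-SVP in the gas phase is 8.4 kcal/mol above the minimum at the reactant end of the path, with N5-C4 at 1.42 Å (bond order 1.08), C4-C3 at 1.72 Å (0.78).

Where on this stretch is the top of the climb? The transition state comes at 59% of the stretch of the path in which the bonds change.

And how high is it? The calculation gives a 47.7 kcal/mol barrier in electronic energy above the minimum at the reactant end of the path at B3LYP-D3(BJ)/def2-SVP in the gas phase. Beside it stands a 46.4 kcal/mol barrier in electronic energy above the minimum at the reactant end of the path at ωB97M-V/def2-TZVP//B3LYP-D3(BJ)/def2-SVP in the gas phase. On the height of the saddle: the blind forecast of 38.0 kcal/mol for the barrier in electronic energy above the minimum at the reactant end of the path at B3LYP-D3(BJ)/def2-SVP in the gas phase lies 9.7 kcal/mol under the calculated value. Its place among the bond changes is the next matter, and here the blind forecast that the transition state would be central does not hold: judged by how far the bond changes have come, the transition state is late.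

What do the two breaking bonds do in relation to each other? N5-C4 is half changed at 39% of the stretch of the path in which the bonds change, and C4-C3 is half changed at 39% of that stretch. Both bonds are thus half changed before the saddle, so the guess that the amide bond would still be whole there does not hold. As for their sequence, the blind forecast that C4-C3 would change before N5-C4 along the path stays open: the calculation does not settle it.

And the shape of the whole path? The forecast that the path would run in two stages does not hold: the path runs in one stage.

Now pass the saddle and look at the same two bonds once more, close to the end of the stretch. At 98% of the stretch of the path in which the bonds change the electronic energy at B3LYP-D3(BJ)/def2-SVP in the gas phase is 44.6 kcal/mol above the minimum at the reactant end of the path, with N5-C4 at 2.49 Å (bond order 0.13), C4-C3 at 2.86 Å (0.02). At 98% of that stretch the path is not yet at its end: the energy there lies 3.9 kcal/mol above the minimum at the product end of the path. The step comes with a reaction energy of 40.7 kcal/mol in electronic energy between the minima at the two ends of the path at B3LYP-D3(BJ)/def2-SVP in the gas phase. With the geometries unchanged, a better level, ωB97M-V/def2-TZVP, gives this step a reaction energy of +32.7 kcal/mol.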